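Let us start with the bonds. In `N#CC[N:7]=[N+:4]=[N-:9].CCOC(=O)[C:3]#[CH:8]>>CCOC(=O)[c:3]1[n:7](CC#N)[n:4][n:9][cH:8]1` two bonds have to be made: N7-C3 forms, and N9-C8 forms. No bond is marked as breaking.

Who are the partners? One is `N#CC[N:7]=[N+:4]=[N-:9]`, a chain of three nitrogen atoms, N7, N4 and N9, with a cyanomethyl group on N7. The other is `[CH:8]#[C:3]C(=O)OCC`, whose triple bond joins C3, the carbon that bears the ethyl ester group, to C8, the carbon that bears a hydrogen. Join the two ends of the nitrogen chain to the two alkyne carbons and you close a ring, so the product `CCOC(=O)[c:3]1[cH:8][n:9][n:4][n:7]1CC#N` has a ring of five atoms: C3, N7, N4, N9 and C8. You can read the orientation off the drawing as well: the nitrogen that carries the cyanomethyl group ends up next to the carbon that carries the ester group.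

Now you need an energy, and every energy needs a convention. Here it is: unless something else is named, an energy here is an electronic energy at B3LYP-D3(BJ)/def2-SVP in the gas phase, and a barrier is counted from the separated molecules. The saddle point and the minima on both sides were optimised at B3LYP-D3(BJ)/def2-SVP; the other two levels are single points on those geometries.

What is open? How high is the barrier at the level of the geometries? And what does each of the other two levels do to that number?

Take the shifts one at a time. For the single points that come next, in electronic energy in the gas phase, the change from B3LYP-D3(BJ)/def2-SVP to M06-2X/6-31G(d)//B3LYP-D3(BJ)/def2-SVP raises the barrier, counted from the separated molecules, by 4.4 kcal/mol. For the remaining set of single points, in electronic energy in the gas phase, the change from B3LYP-D3(BJ)/def2-SVP to ωB97X-D/def2-SVP//B3LYP-D3(BJ)/def2-SVP raises the barrier, counted from the separated molecules, by 4.2 kcal/mol.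

And the barriers themselves, in the same order of levels? As computed, on the geometries optimised at B3LYP-D3(BJ)/def2-SVP, the saddle point's and those of the minima on both sides, the barrier in electronic energy above the separated molecules in the gas phase comes to 9.2 kcal/mol at B3LYP-D3(BJ)/def2-SVP, 13.6 kcal/mol at M06-2X/6-31G(d) and 13.4 kcal/mol at ωB97X-D/def2-SVP.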